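The forecaster pictured `COc1cccc([N:4]=[N+:7]=[N-:1])c1.CO[C:3]#[CH:8]>>COc1cccc(-[n:4]2[n:7][n:1][c:3](OC)[cH:8]2)c1` as a three-atom azide meeting a two-atom alkyne.

As drawn, from left to right, this step is a 1,3-dipolar cycloaddition of an azide to an alkyne.

Partner A is `COc1cccc([N:4]=[N+:7]=[N-:1])c1`, which bears N1, N4 and N7, and partner B is `[CH:8]#[C:3]OC`, which bears C3 and C8.

Read from the drawing, the alkyne carries the methoxy oxygen on C3 and a hydrogen on C8. The azide is a chain of three nitrogens: N4 carries the benzene ring, N7 stands in the middle and N1 is the open end. The benzene ring has a methoxy group of its own, meta to the azide. Two new bonds are needed, N4-C8 and N1-C3. The product is a five-membered ring of three nitrogens and two carbons, and the benzene ring hangs on one of those nitrogens.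

What would each end of the two partners bring to the encounter? The forecaster reasoned that the methoxy group on C3 would push electron density onto C8. That should make C8 the nucleophilic end of the alkyne and C3 the comparatively electrophilic end. The forecaster judged N1 to be the electrophilic end of the azide and N4 the more nucleophilic end.

How high should the climb be? The forecaster concluded that pairing N1 with C3 and N4 with C8 would set electrophilic atom against electrophilic atom and nucleophilic atom against nucleophilic atom. It reasoned that this mismatch would leave the transition state short of polar stabilization. The forecaster expected a free-energy cost on top of the electronic barrier as well, since two molecules would have to combine in a tight transition state.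

And what should the transition state look like? The forecaster expected both forming bonds to be long there. It expected N1-C3 to be slightly longer than N4-C8 since the ether-bearing carbon should be less willing to bind the terminal nitrogen. The forecaster expected a central transition state, resembling neither the reactants nor the product.

What does the calculation make of the energy? Here the level is ωB97M-V/def2-TZVP//B3LYP-D3(BJ)/def2-SVP in the gas phase, energies are told in free energy (harmonic, 1 atm) and a barrier is measured from the separated molecules, save where something else is named. The step as a whole carries a reaction energy of -62.1 kcal/mol in free energy (harmonic, 1 atm) between the separate, relaxed molecules of the two sides at ωB97M-V/def2-TZVP//B3LYP-D3(BJ)/def2-SVP in the gas phase. For the climb itself, with the saddle point and the minima on both sides kept as optimised at B3LYP-D3(BJ)/def2-SVP, the barrier in free energy (harmonic, 1 atm) above the separated molecules in the gas phase comes to 28.0 kcal/mol at B3LYP-D3(BJ)/def2-SVP, 26.8 kcal/mol at B3LYP-D3(BJ)/6-31G(d), 37.5 kcal/mol at M06-2X/def2-TZVP, 31.7 kcal/mol at PBE0-D3(BJ)/def2-TZVP and 34.7 kcal/mol at ωB97M-V/def2-TZVP. The blind forecast of 26.0 kcal/mol for the barrier in free energy (harmonic, 1 atm) above the separated molecules at ωB97M-V/def2-TZVP//B3LYP-D3(BJ)/def2-SVP in the gas phase turned out 8.7 kcal/mol too low.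

Which pair of frontier orbitals lies closer in energy? The gap from the HOMO of partner A to the LUMO of partner B at B3LYP-D3(BJ)/def2-SVP, 7.5 eV, is larger than the gap from the HOMO of partner B to the LUMO of partner A at B3LYP-D3(BJ)/def2-SVP, 5.6 eV.

What does a surrounding continuum do to the barrier? The barrier, counted from the separated molecules, rises by 2.1 kcal/mol on the way from the gas phase into a conductor-like polarizable continuum model of acetonitrile, at B3LYP-D3(BJ)/def2-SVP, in electronic energy.

Where do the reacting atoms stand at the transition state? The optimised structure has N4-C8 measuring 2.21 Å at the transition state. The forecast of 2.17 Å for N4-C8 turned out 0.04 Å too short, which counts as a hit. Next to it stands N1-C3 measuring 2.25 Å. The forecast of 2.22 Å for N1-C3 turned out 0.03 Å too short, which counts as a hit. The finished ring has N4-C8 measuring 1.37 Å at the product end of the path and N1-C3 measuring 1.36 Å.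

One convention comes next: by bond order is meant the Wiberg bond order in the IAO basis, by charge the IAO charge, at B3LYP-D3(BJ)/def2-SVP. How far have the bonds come by the transition state? The path runs in one stage. Along the path N4-C8 and N1-C3 change together, with a synchronicity of 0.97 at the transition state. The optimised structure shows a bond order of 0.26 for N4-C8 at the transition state and a bond order of 0.27 for N1-C3. The bonds inside the partners show a bond order of 2.12 for N7-N1 and a bond order of 2.42 for C8-C3. N4-C8 has made 22% of its change in bond order, and N1-C3 has made 20% of its change in bond order. The blind forecast that the transition state would be central does not hold: the transition state is early.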